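`O=[S@@:6]1[O:2][CH2:3][CH:1]=[CH:9][C@H:7]1C1CCC1>>O=[S:6]=[O:2].C1CC(/[CH:7]=[CH:9]/[CH:1]=[CH2:3])C1`

`COC[C@@H:7]1[CH:9]=[CH:1][CH2:3][O:2][S@:6]1=O>>COC/[CH:7]=[CH:9]/[CH:1]=[CH2:3].O=[S:6]=[O:2]`

As drawn, from left to right, either reaction is a retro-hetero-Diels-Alder loss of sulfur dioxide from a sultine to a diene.

The single change between the two structures is the group on C7: a cyclobutyl ring, joined through one of its carbons, in the cyclobutyl member, and a methoxymethyl chain, joined through its methylene carbon, in the methoxymethyl member. The rest of the skeleton is the same in both. Each reactant is a ring of six atoms, running S6, O2, C3, C1, C9, C7 and back to S6. S6 also carries an exocyclic oxygen, C3 is a methylene, C1 and C9 share the ring's double bond, and C7 has one hydrogen. Same bond changes in both reactions: C7-S6 and C3-O2 break, and no new link appears between atoms that were apart. C7-C9 rises to a double bond, C1-C3 rises to a double bond, O2-S6 rises to a double bond, and C9-C1 drops to a single bond. The changed group sits directly on C7, one end of the breaking bond C7-S6. Products: sulfur dioxide, from S6, O2 and the exocyclic oxygen, and an open-chain diene running C7, C9, C1, C3, with the group still on C7 and a terminal methylene at C3.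

Either member's barrier starts from the reactant at its lowest located minimum; one set of geometries, from B3LYP-D3(BJ)/def2-SVP, serves both levels; the kind of energy and the medium stay the same throughout: electronic energy, in the gas phase; which barrier is the lower is said only for gaps over 1.0 kcal/mol.

At B3LYP-D3(BJ)/def2-SVP one finds a barrier of 20.6 kcal/mol for the cyclobutyl member and of 20.7 kcal/mol for the methoxymethyl member: the two lie 0.1 kcal/mol apart, too close to call.

At B3LYP-D3(BJ)/def2-TZVP the calculation gives 17.5 kcal/mol for the cyclobutyl member and 15.8 kcal/mol for the methoxymethyl member: the two lie 1.7 kcal/mol apart, and the methoxymethyl member has the lower barrier.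

Going from B3LYP-D3(BJ)/def2-SVP to B3LYP-D3(BJ)/def2-TZVP, the barrier of the cyclobutyl member moves by -3.1 kcal/mol, that of the methoxymethyl member by -4.9 kcal/mol; the gap between the two, counted as the methoxymethyl member's barrier less the cyclobutyl member's, changes from +0.1 kcal/mol to -1.7 kcal/mol, by 1.8 kcal/mol.

Taking the counted pairs of the class together, 240 pairs of 221 reactions, a gap moves by 0.3 kcal/mol in the median where a barrier moves by 4.4 kcal/mol (sizes alone), and by 1.0 kcal/mol or less in eight pairs of ten; among the 117 pairs with a called gap at B3LYP-D3(BJ)/def2-SVP the order is the same at B3LYP-D3(BJ)/def2-TZVP for 105, the other way round for none and too close to call for 12; this pair is one of those counted.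

For a further pair of this class, the gap at B3LYP-D3(BJ)/def2-SVP stands for the gap at B3LYP-D3(BJ)/def2-TZVP, give or take 1.0 kcal/mol in eight cases of ten; a single barrier is another matter: its median move, 4.4 kcal/mol, is at least twice the gap's, 0.3 kcal/mol; none of these numbers says how accurate either level is.

The gap of this pair moves by 1.8 kcal/mol, which lies beyond the 1.0 kcal/mol of eight in ten; at B3LYP-D3(BJ)/def2-SVP the two are too close to call; at B3LYP-D3(BJ)/def2-TZVP the methoxymethyl member has the lower barrier.

How often such an estimate holds was counted on some computed cases of the class; for further cases it may hold less often.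

With the geometries unchanged, a better level, ωB97M-V/def2-TZVP, gives barriers of 28.2 kcal/mol for the cyclobutyl member and 25.9 kcal/mol for the methoxymethyl member.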